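`C=[C:7]([NH:2][NH:6]O)[CH3:1]`

The reactant carries a methyl group, C1, and a methylene end on C7, and C7 is joined through N2 to N6, which bears H6 and a hydroxyl group: `C=[C:7]([NH:2][NH:6]O)[CH3:1]>>[CH4:1].C=[C-:7]/[NH+:2]=[N:6]\O`. In this step, as in every member of its class, a carbon-hydrogen bond forms, a carbon-carbon bond breaks, a hydrogen-nitrogen bond breaks and a nitrogen-nitrogen single bond becomes a double bond; the members are steps that start from one molecule, all from a public data set and recomputed here. In the steps of one class the same bonds change and the same ones share an atom; the members have at most 10 non-hydrogen atoms. The reactant is a neutral open-chain hydrazine, with N2 and N6 as its two nitrogen atoms. C7 is an alkene carbon, doubly bonded to the methylene carbon, and N2 carries one hydrogen atom beside its bonds to C7 and N6. The atoms that exchange partners are linked through the chain of C1, C7, N2 and N6, with H6 at its nitrogen end. In the step, N6-H6 breaks and C1-H6 forms, and C1-C7 breaks, which detaches the methyl carbon from C7. That carbon, with its three hydrogen atoms and H6, is methane. In the second product, N6-N2 rises to a double bond, and the drawing places C7 and the hydroxyl oxygen on the same side of it. C7 now bears a formal negative charge and has the methylene carbon and N2 as its neighbours, N2 bears a formal positive charge, and N6 has lost its hydrogen. Geometries from B3LYP-D3(BJ)/def2-SVP; on them electronic energies in the gas phase, barriers from the minimum at the reactant end of the path. The barrier of this step: 90.0 kcal/mol at B3LYP/def2-SVP; 90.1 kcal/mol at B3LYP-D3(BJ)/def2-SVP; the move, +0.1 kcal/mol. Of its class 57 steps are computed alike: for them that move has a median of -0.4 kcal/mol, and eight of ten lie between -0.9 kcal/mol and +0.3 kcal/mol: this step lies inside that span. A small median move, -0.4 kcal/mol: the allowance is what to mind; for a next step of this class computed alike, add the class's median to its barrier at B3LYP/def2-SVP and allow 0.7 kcal/mol either way for the barrier at B3LYP-D3(BJ)/def2-SVP: it held in eight of ten or more of these steps. Taken as it is, this step's barrier at B3LYP/def2-SVP misses the one at B3LYP-D3(BJ)/def2-SVP by 0.1 kcal/mol; the class's median added gives a sum of 89.6 kcal/mol, 0.5 kcal/mol away: within the allowance; on this step the median added makes the miss larger, not smaller. This step is one of the 57 steps counted.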